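`[CH2:4]=[N+:2]=[N-:9].CC(C)N(C)[C:7]#[N:6]`

The bonds of this step change within a ring of five reacting atoms at the saddle point, C4, N2, N9, N6 and C7, and the reaction as drawn holds all of them: `[CH2:4]=[N+:2]=[N-:9].CC(C)N(C)[C:7]#[N:6]>>CC(C)N(C)[C:7]1=[N:6][N:9]=[N:2][CH2:4]1`. The step drawn here, read from left to right, is a 1,3-dipolar cycloaddition of a diazo compound to a nitrile.

The diazo molecule, `[CH2:4]=[N+:2]=[N-:9]`, is a chain of three atoms, C4, N2 and N9. Its carbon end, C4, bears two hydrogens and is joined by a double bond to N2, the middle nitrogen, which carries the formal positive charge. N2 is joined by a double bond to N9, the outer nitrogen, which carries the formal negative charge. The second molecule, `CC(C)N(C)[C:7]#[N:6]`, holds its reacting atoms in a cyano group: C7 is joined to N6 by a triple bond, and N6 has no other neighbour. C7 has one further bond, to an amine nitrogen that bears a methyl group and an isopropyl group. That nitrogen and its two groups have no bond that changes in this step.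

Two bonds form: C4-C7 joins the methylene end to the carbon of the cyano group, and N9-N6 joins the outer nitrogen to the nitrogen of the cyano group. C4-N2 drops to a single bond, and C7-N6 drops from a triple to a double bond. Between N2 and N9 the drawing has a double bond on both sides of the arrow. The product, `CC(C)N(C)[C:7]1=[N:6][N:9]=[N:2][CH2:4]1`, is new in its ring, made of C4, C7, N6, N9 and N2: C4 is now a ring methylene, C7 carries the amine nitrogen, and the three nitrogens N6, N9 and N2 stand in a row with no formal charge on any of them.

Both barriers count from the separated molecules, at B3LYP-D3(BJ)/def2-SVP in the gas phase, with geometries and harmonic frequencies of that level; in this class two molecules meet at the saddle point. Vibrations keep half a quantum each even at absolute zero: the zero-point energy; its change on the way to the saddle point goes into the barrier. In electronic energy 18.7 kcal/mol, with zero-point energy 20.6 kcal/mol: this reaction's correction comes to +1.9 kcal/mol. 47 reactions of the class are counted: their median correction is +1.4 kcal/mol, and four of five run from +0.9 kcal/mol to +1.8 kcal/mol. Adding 1.4 kcal/mol to the electronic barrier of each of these reactions gave the one with zero-point energy to within 0.5 kcal/mol in at least four cases in five: the margin to keep. 18.7 kcal/mol plus 1.4 kcal/mol makes 20.1 kcal/mol; computed: 20.6 kcal/mol; the gap, 0.5 kcal/mol, lies inside the margin.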